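`N#C[C:9]1=[C:3](c2ccccc2F)[C@@H:2]2O[C@H:6]1[CH:1]=[CH:8]2`

In the reactant, C9 carries the cyano group and C3 carries the ortho-fluorophenyl group, and a double bond joins C9 to C3. C3 is bonded to the bridgehead C2 and C9 to the bridgehead C6. The ring oxygen is bonded to both bridgeheads, and on the other side C1 and C8, joined by a double bond, link them as well.

Drawn with its labels, the step runs `N#C[C:9]1=[C:3](c2ccccc2F)[C@@H:2]2O[C@H:6]1[CH:1]=[CH:8]2>>N#C[C:9]#[C:3]c1ccccc1F.o1[cH:2][cH:8][cH:1][cH:6]1`.

As drawn, from left to right, this step is a retro-Diels-Alder loss of an alkyne from a 7-oxanorbornadiene to a furan.

Two bonds break, C2-C3 and C6-C9. On the right, C3 and C9 share a triple bond in the alkyne, while C2, C8, C1, C6 and the oxygen make up the furan ring.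

From the structures alone, how should this go? The forecaster reasoned that the oxygen bridge should make the loss of the alkyne easy, so it expected a barrier below that of the all-carbon analogue.

The forecaster expected C6-C9 to stretch ahead of C2-C3. The cyano group on C9 could take up negative charge, and the oxygen next to C6 could stabilize an electron-poor centre.

To the forecaster, furan and the alkyne would pay off only once both bonds were substantially broken; it expected a transition state roughly midway. It expected one concerted event through a single saddle point, with no intermediate.

Now the calculation. In what comes next, barriers are counted from the minimum at the reactant end of the path; unless something else is named they are given in electronic energy, in the gas phase, at B3LYP-D3(BJ)/def2-SVP. Throughout, bond orders are Wiberg bond orders in the IAO basis.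

Where does the transition state lie? The transition state lies at 46% of the stretch of the path in which the bonds change.

How high does it stand? The calculation gives a 40.1 kcal/mol barrier in electronic energy above the minimum at the reactant end of the path at ωB97M-V/def2-TZVP//B3LYP-D3(BJ)/def2-SVP in the gas phase. Beside it stands a 32.8 kcal/mol barrier in electronic energy above the minimum at the reactant end of the path at B3LYP-D3(BJ)/def2-SVP in the gas phase. The blind forecast of 28.0 kcal/mol for the barrier in electronic energy above the minimum at the reactant end of the path at B3LYP-D3(BJ)/def2-SVP in the gas phase was 4.8 kcal/mol too low.

The blind forecast that the transition state would be central does not hold: the two breaking bonds have made 61% of their change in bond order at the transition state, on average: by that measure (under 40% early, over 60% late) it is late; where it lies on the way, in per cent of the stretch, is another measure.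

Do C2-C3 and C6-C9 change together or one after the other? C2-C3 reaches half of its change at 43% of the stretch of the path in which the bonds change, and C6-C9 reaches half of its change at 35% of that stretch. The blind forecast that C6-C9 would change before C2-C3 along the path has the numbers leaning its way: they put C6-C9 ahead, though not by enough on every measure for a firm call.

On the shape of the path, the forecast that the path would run in one stage holds: along the path the bonds change in one stage.

C2-C3 and C6-C9 are the bonds to look at along the way. At 49% of the stretch of the path in which the bonds change the electronic energy at B3LYP-D3(BJ)/def2-SVP in the gas phase is 32.6 kcal/mol above the minimum at the reactant end of the path, with C2-C3 at 2.13 Å (bond order 0.37), C6-C9 at 2.30 Å (0.27). For the same two bonds, at 96% of that stretch the energy is 22.0 kcal/mol, with C2-C3 at 2.65 Å (bond order 0.07), C6-C9 at 2.76 Å (0.05).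

The point at 96% of that stretch is not the path's end: its energy stands 13.2 kcal/mol above the minimum at the product end of the path. The step carries a reaction energy of 8.8 kcal/mol in electronic energy between the minima at the two ends of the path at B3LYP-D3(BJ)/def2-SVP in the gas phase.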